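`C[C:9]1=[CH:6][NH:4]C(N)NC1=O`

Three atoms, N4, C6 and C9, make up the ring in which the bonds change at the saddle point, and the reaction as drawn places them for you: `C[C:9]1=[CH:6][NH:4]C(N)NC1=O>>C[C@:9]12C(=O)N[C@@H](N)[N@H+:4]1[CH-:6]2`.

The steps classed with this one are steps that start from one molecule, taken from a public data set and computed anew; they share one pattern of bonds with it: a carbon-nitrogen bond forms and a carbon-carbon double bond becomes a single bond. For the class it counts which bonds change and which of them share an atom, nothing else in the molecule; no member has more than 10 non-hydrogen atoms.

What are you looking at on the left? The reactant is a single six-membered ring that holds two nitrogen atoms, N4 and a second one, with one ring carbon between them; that carbon carries an amino group and a hydrogen. The second nitrogen is bonded to a carbonyl carbon, and the carbonyl carbon is bonded to C9. Which atoms carry the double bond? C9 and C6. C9 also bears a methyl group, C6 bears one hydrogen and is bonded to N4, and N4 bears one hydrogen of its own. Which bonds change as drawn? N4-C9 forms, and C9-C6 drops to a single bond. What is new in the product? It has two rings that share N4-C9: a five-membered ring holding the carbonyl carbon, and a ring of N4, C6 and C9 alone. N4 now bears a formal positive charge, C6 bears a formal negative charge, and C9 bears no hydrogen and has four carbon or nitrogen neighbours.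

In this class one molecule passes through the saddle point; level, geometries and harmonic frequencies: B3LYP-D3(BJ)/def2-SVP, gas phase; both barriers count from the minimum at the reactant end of the path. The zero-point energy is the vibrational energy left at absolute zero; the saddle point's share less the starting point's is added to the electronic barrier. With zero-point energy the barrier of this step reads 78.6 kcal/mol, in electronic energy 80.9 kcal/mol: they differ by the correction, -2.3 kcal/mol. Four in five of 77 counted steps of the class show a correction from -2.7 kcal/mol to -1.3 kcal/mol, median -2.0 kcal/mol; this step's correction lies inside that range. On a further step of the class take 2.0 kcal/mol off the electronic barrier and keep a margin of 0.7 kcal/mol: that held in at least four of five counted steps. Here: 80.9 kcal/mol less 2.0 kcal/mol leaves 78.9 kcal/mol, against 78.6 kcal/mol computed: 0.3 kcal/mol apart, inside the margin.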